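The bonds to be made and broken can be read from the drawn step, `C/[C:2](=[N:6]\C1CC1)[N-:7][N+:1]#[C:8]c1ccc([N+](=O)[O-])cc1>>C[c:2]1[n:6](C2CC2)[c:8](-c2ccc([N+](=O)[O-])cc2)[n:1][n:7]1`. One bond forms, C8-N6, and no bond is drawn as breaking. The new bond links the two ends of an open chain. The step drawn here, read from left to right, is a ring closure of an N-imidoyl nitrile imine to a 4H-1,2,4-triazole.

What else differs between the two drawings? On the left the chain runs N6, C2, N7, N1, C8. In it C2-N6 is drawn double, N7-C2 single and C8-N1 triple, while N7 bears a negative and N1 a positive formal charge. The product holds a five-membered ring of three nitrogens and two carbons. The open matter is how the bonding along the chain shifts as its ends meet.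

Which groups sit on the reacting atoms? C8 bears the nitrophenyl ring, N6 bears the cyclopropyl ring, and C2, in the middle of the chain, bears the methyl group. So the new bond joins a carbon carrying an aryl ring to a nitrogen carrying a three-membered ring.

How far apart are the two ends at the saddle point of the path? The optimised structure has C8-N6 measuring 2.44 Å at the transition state, set against C8-N6 measuring 1.39 Å at the product end of the path.

How much of the new bond exists at that point? By bond order is meant the Wiberg bond order in the IAO basis, by charge the IAO charge, at B3LYP-D3(BJ)/def2-SVP. C8-N6 has made 14% of its change in bond order at the transition state, with C8-N6 with a bond order of 0.20.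

And the bonds along the chain? At the saddle point the calculation has N7-C2 with a bond order of 1.13, C2-N6 with a bond order of 1.70 and C8-N1 with a bond order of 2.14.

What happens to the charges on the two atoms that meet? The nitrogen end shows a charge of -0.35 e on N6 at the reactant end of the path and a charge of -0.32 e on N6 at the transition state. The carbon end shows a charge of 0.08 e on C8 at the reactant end of the path and a charge of 0.13 e on C8 at the transition state.

Where between reactant and product does the saddle point lie? This is an early transition state.

How high is the climb to it, and where does the step end? The setting, unless another is named: free energy (low modes after Grimme, 1 M), ωB97M-V/def2-TZVP//B3LYP-D3(BJ)/def2-SVP, the gas phase, with a barrier measured from the minimum at the reactant end of the path. The calculation gives a barrier of 4.8 kcal/mol at ωB97M-V/def2-TZVP//B3LYP-D3(BJ)/def2-SVP in the gas phase, in free energy (low modes after Grimme, 1 M), above the minimum at the reactant end of the path. The step closes with a -53.5 kcal/mol reaction energy at ωB97M-V/def2-TZVP//B3LYP-D3(BJ)/def2-SVP in the gas phase, in free energy (low modes after Grimme, 1 M), between the minima at the two ends of the path.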